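`COC(=O)[c:4]1c(=O)o[cH:2][cH:1][cH:8]1.c1cc([CH:6]=[CH2:3])co1`

Start with what sits on the reacting atoms. In the pyrone, C4 carries the methyl ester and stands next to the ring carbonyl carbon. C2, at the other end of the diene, is bonded to the ring oxygen, and C1 and C8 link C2 to C4. In the alkene, C6 carries a furan ring and C3 is a methylene end.

Drawn out in full, the step is `COC(=O)[c:4]1c(=O)o[cH:2][cH:1][cH:8]1.c1cc([CH:6]=[CH2:3])co1>>COC(=O)[C@:4]12C(=O)O[C@H:2]([CH:1]=[CH:8]1)[CH2:3][C@@H:6]2c1ccoc1`. The step drawn here, read from left to right, is a Diels-Alder reaction of a 2-pyrone with an alkene.

Two bonds form, C4-C6 and C2-C3. C6-C3 drops to a single bond and C8-C1 rises to a double bond. The lactone stays in the product as a bridge between C4 and C2, the ester stays on C4, and the furan ring stays on C6.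

From these structures alone the forecaster reasoned that C4-C6 would form reluctantly, because C4 would become quaternary and C6 was the more substituted carbon. The forecaster expected C2-C3 to change first. The forecaster expected a single stage through one saddle, with no intermediate. The forecaster reasoned that the ester and the furan ring would ease the barrier. It thought that the new quaternary centre at C4 would work against them. The forecaster expected a central transition state.

Now follow the path from the reactant end. Unless something else is named, an energy here is an electronic energy at B3LYP-D3(BJ)/def2-SVP in the gas phase, and a barrier is counted from the complex of the two partners. The bond orders are of Wiberg's kind, in the IAO basis.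

Take the two pairs of carbons, C4 with C6 and C2 with C3: at 3% of the stretch of the path in which the bonds change the electronic energy at B3LYP-D3(BJ)/def2-SVP in the gas phase is 10.3 kcal/mol above the complex of the two partners, with C4-C6 at 2.80 Å (bond order 0.04), C2-C3 at 2.55 Å (0.07).

Where does the transition state lie? The transition state comes at 39% of the stretch of the path in which the bonds change. The blind forecast that the transition state would be central does not hold: judged by how far the bond changes have come at the transition state, 37% on average (under 40% early, over 60% late), the transition state is early; the per cent of the stretch says where it lies on the way, which is another measure.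

For the height of the saddle, the calculation gives a 24.4 kcal/mol barrier in electronic energy above the complex of the two partners at ωB97M-V/def2-TZVP//B3LYP-D3(BJ)/def2-SVP in the gas phase. Beside it stands a 21.4 kcal/mol barrier in electronic energy above the complex of the two partners at B3LYP-D3(BJ)/def2-SVP in the gas phase. The blind forecast of 20.0 kcal/mol for the barrier in electronic energy above the complex of the two partners at B3LYP-D3(BJ)/def2-SVP in the gas phase lies 1.4 kcal/mol under the calculated value and counts as a hit.

Do C2-C3 and C4-C6 change together or one after the other? The blind forecast that C2-C3 would change before C4-C6 along the path holds: along the path C2-C3 changes before C4-C6. C2-C3 is half changed at 38% of the stretch of the path in which the bonds change, and C4-C6 is half changed at 64% of that stretch. On the shape of the path, the blind forecast that the path would run in one stage holds: along the path the bonds change in one stage.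

Now C4-C6 and C2-C3 again: at 96% of the stretch of the path in which the bonds change the electronic energy at B3LYP-D3(BJ)/def2-SVP in the gas phase is 3.6 kcal/mol below the complex of the two partners, with C4-C6 at 1.79 Å (bond order 0.80), C2-C3 at 1.55 Å (0.97). The point at 96% of that stretch is not the path's end: its energy stands 9.5 kcal/mol above the minimum at the product end of the path. The whole step comes to a -13.1 kcal/mol reaction energy in electronic energy between the minima at the two ends of the path at B3LYP-D3(BJ)/def2-SVP in the gas phase. With the geometries unchanged, a better level, ωB97M-V/def2-TZVP, gives this step a reaction energy of -21.9 kcal/mol.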